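The bond to be made in `C[C:2](=[CH2:6])[CH-:8][N+:7]#[C:9]c1cccc([N+](=O)[O-])c1>>C[C:2]1=[CH:8][N:7]=[C:9](c2cccc([N+](=O)[O-])c2)[CH2:6]1` is C9-C6; what has to give way is one pi bond of C9-N7 and the pi bond of C2-C6. The step drawn here, read from left to right, is a 1,5-electrocyclisation of a C-vinyl nitrile ylide.

What is the reactant, atom by atom? It is an open chain of five atoms, C6, C2, C8, N7 and C9. C6 is a methylene end, double-bonded to C2. C2 bears a methyl group and a single bond to C8. C8 bears one hydrogen and the formal negative charge. N7 bears the formal positive charge and stands between C8 and C9, with a triple bond to C9. C9 carries a phenyl ring, and this ring has a nitro group meta to C9.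

Which atoms have to meet? C6 and C9, the two ends of that chain, each at a multiple bond.

What is new in the product, `C[C:2]1=[CH:8][N:7]=[C:9](c2cccc([N+](=O)[O-])c2)[CH2:6]1`? It holds a five-membered ring of C2, C6, C9, N7 and C8, closed by the new bond C9-C6. C2-C6 drops to a single bond, C8-C2 rises to a double bond, and C9-N7 drops to a double bond. C6 is now a ring methylene, and C8 and N7 are now uncharged.

Both barriers are electronic energies in the gas phase, counted from the reactant at its lowest located minimum, on geometries from B3LYP-D3(BJ)/def2-SVP. This step's barrier reads 11.2 kcal/mol at B3LYP-D3(BJ)/def2-SVP and 9.7 kcal/mol at ωB97M-V/def2-TZVP, a move by -1.5 kcal/mol. Of its class 73 steps are computed alike: for them that move has a median of -2.7 kcal/mol, and eight of ten lie between -3.4 kcal/mol and -2.1 kcal/mol: this step lies over the upper end of that span. For a next step of this class computed alike, add the class's median to its barrier at B3LYP-D3(BJ)/def2-SVP and allow 0.7 kcal/mol either way for the barrier at ωB97M-V/def2-TZVP: eight of ten or more of the counted steps lay inside. With nothing added this step's barriers at B3LYP-D3(BJ)/def2-SVP and at ωB97M-V/def2-TZVP lie 1.5 kcal/mol apart; the sum with the median, 8.5 kcal/mol, is 1.2 kcal/mol off, outside the allowance. This step is itself among the 73 steps counted.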